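The forecaster could see the structures, the bonds that change, the level, the medium and the question asked; it could see no number of the calculation. A careful reader starts from the same place, with the reaction as drawn: `COC(=O)[C@H:3]1O[CH2:5][CH:8]=[CH:1]1>>COC(=O)[c:3]1o[cH:5][cH:8][cH:1]1.[H][H]`. The step drawn here, read from left to right, is a loss of dihydrogen from a five-membered ring (a 1,4-elimination across the ring).

What can be read off the drawing? The ring has five atoms: C3, the ring oxygen, C5, C8 and C1. C3 carries H3 and the ester group. C5 carries H5 and a second hydrogen, and it stands on the other side of the ring oxygen. C1 and C8 share the one double bond of the reactant ring. On the product side, H3 and H5 have left as a molecule of dihydrogen. H3-H5 forms, while H3-C3 and C5-H5 break. C3-C1 rises to a double bond, C8-C5 rises to a double bond, and C1-C8 drops to a single bond.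

What might one make of that with no computer at hand? The forecaster reasoned that two strong carbon-hydrogen bonds would have to be broken before the new bond and the stabilisation of the product ring were gained. It expected the ester group to make H3 somewhat proton-like. It argued that the ring oxygen would support positive character at C5 as H5 departed. The forecaster judged that this polarization would lower the barrier a little. The forecaster concluded that the intrinsic cost of the cyclic dehydrogenation would dominate. From that cost the forecaster inferred a figure for the barrier. Both carbon-hydrogen bonds should be stretched at the saddle point, and the hydrogen-hydrogen bond should be partly formed. The forecaster expected H3-C3 to be slightly more extended than C5-H5 because H3 stood on the more acidic ester-bearing carbon. The forecaster pictured a product ring only partly built and dihydrogen only partly formed, and it concluded that the transition state would lie centrally on the path.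

What has to be pinned down now is the energy of the two ends and the height between them. Barriers are counted from the reactant at its lowest located minimum; unless something else is named they are given in free energy (harmonic, 1 atm), in the gas phase, at ωB97M-V/def2-TZVP//B3LYP-D3(BJ)/def2-SVP. For the two ends the calculation has a reaction energy in free energy (harmonic, 1 atm) between the separate, relaxed molecules of the two sides at ωB97M-V/def2-TZVP//B3LYP-D3(BJ)/def2-SVP in the gas phase that comes to -2.1 kcal/mol. How high is the saddle point, and does the answer depend on the method? With the saddle point and the minima on both sides kept as optimised at B3LYP-D3(BJ)/def2-SVP, the barrier in free energy (harmonic, 1 atm) above the reactant at its lowest located minimum in the gas phase comes to 45.9 kcal/mol at B3LYP-D3(BJ)/def2-SVP, 44.8 kcal/mol at PBE0-D3(BJ)/def2-SVP, 45.6 kcal/mol at PBE0-D3(BJ)/def2-TZVP, 50.9 kcal/mol at ωB97X-D/6-311+G(d,p) and 49.4 kcal/mol at ωB97M-V/def2-TZVP. The blind forecast of 46.0 kcal/mol for the barrier in free energy (harmonic, 1 atm) above the reactant at its lowest located minimum at ωB97M-V/def2-TZVP//B3LYP-D3(BJ)/def2-SVP in the gas phase lies 3.4 kcal/mol under the calculated value.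

Does a continuum medium move that height? Going from the gas phase to a conductor-like polarizable continuum model of acetonitrile at B3LYP-D3(BJ)/def2-SVP, in electronic energy, moves the barrier, counted from the reactant at its lowest located minimum, by 0.9 kcal/mol, which counts as about the same. Going from the gas phase to a conductor-like polarizable continuum model of toluene at B3LYP-D3(BJ)/def2-SVP, in electronic energy, moves the barrier, counted from the reactant at its lowest located minimum, by 0.5 kcal/mol, which counts as about the same.

Is the saddle point a genuine one, with one motion leading across it? The optimised structure has a single imaginary frequency of 1619i cm-1. Which bonds carry that motion? Of the stretching of the three forming and breaking bonds in the imaginary mode, H3-H5 makes up 54%. Of the stretching of the three forming and breaking bonds in the imaginary mode, H3-C3 makes up 22%. Of the stretching of the three forming and breaking bonds in the imaginary mode, C5-H5 makes up 24%.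

How far has each carbon-hydrogen bond stretched? On the C3 side the calculation has H3-C3 at 1.10 Å at the reactant end of the path and H3-C3 at 1.50 Å at the transition state. The forecast of 1.50 Å for H3-C3 is exactly the calculated value and counts as a hit. The other side needs the same check. There the path has C5-H5 at 1.11 Å at the reactant end of the path and C5-H5 at 1.48 Å at the transition state. The forecast of 1.45 Å for C5-H5 is 0.03 Å shorter than the calculated value and counts as a hit. Side by side, H3-C3 at the transition state, 1.50 Å, and C5-H5, 1.48 Å, are about the same. And the bond that replaces them? The computed path has H3-H5 at 1.07 Å at the transition state and H3-H5 at 0.76 Å at the product end of the path.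

What remains to be asked is how much bonding each pair of atoms has. By bond order is meant the Wiberg bond order in the IAO basis, by charge the IAO charge, at B3LYP-D3(BJ)/def2-SVP. The saddle point has an H3-H5 bond order of 0.41 at the transition state, an H3-C3 bond order of 0.45 and a C5-H5 bond order of 0.48. In the ring the same structure has a C3-C1 bond order of 1.20, a C8-C5 bond order of 1.22 and a C1-C8 bond order of 1.66.

Is there a stop on the way between the ends? The path has a single stage, and along the path H3-C3 and C5-H5 change together. Where, then, does the saddle point stand between them? H3-H5 has made 41% of its change in bond order at the transition state. H3-C3 has made 51% of its change in bond order, and C5-H5 has made 48% of its change in bond order. H3-C3 and C5-H5 are about equally far along at the transition state. On average the three forming and breaking bonds stand at 47% of their change in bond order at the transition state. The blind forecast that the transition state would be central holds: this is a central transition state.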